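In `CCC[C:2](=[CH2:6])[CH2:3][O:7][C:9](OC)=[CH2:4]>>CCC[C:2]([CH2:6][CH2:4][C:9](OC)=[O:7])=[CH2:3]`, the bond C4-C6 has to be made and the bond O7-C3 has to be broken. As drawn, from left to right, this step is a Claisen-type [3,3]-sigmatropic rearrangement of an allyl vinyl or allyl aryl ether, sulfide or amine. The reactant, `[CH2:6]=[C:2](CCC)[CH2:3][O:7][C:9](=[CH2:4])OC`, is an open-chain ether whose oxygen O7 links two carbon frameworks. On one side, O7 is bonded to C3, a methylene carbon attached to C2. C2 carries a propyl group and is double-bonded to the terminal methylene carbon C6, so C3, C2 and C6 make up the allyl part. On the other side, O7 is bonded to C9, which carries a methoxy group and is double-bonded to the terminal methylene carbon C4, so O7, C9 and C4 make up the vinyl part. C9 therefore bears two oxygens in the reactant, O7 and the methoxy oxygen. The two carbons that must join, C4 and C6, are both methylene ends, each bearing two hydrogens. Outside the chain of six reacting atoms, C2 carries the propyl group and C9 the methoxy group. At the saddle point, C2, C3, O7, C9, C4 and C6 form a ring of six atoms with a boat shape. In the same step, C9-O7 rises to a double bond, C3-C2 rises to a double bond, C4-C9 drops to a single bond and C2-C6 drops to a single bond. The product, `[CH2:3]=[C:2](CCC)[CH2:6][CH2:4][C:9](=[O:7])OC`, is a methyl ester with a new carbon-carbon bond between C4 and C6; O7 is now the carbonyl oxygen on C9, and C3 is now a terminal methylene on C2. Gas phase, electronic energies, barriers from the reactant at its lowest located minimum; the geometries come from B3LYP-D3(BJ)/def2-SVP. From B3LYP-D3(BJ)/def2-SVP to B3LYP-D3(BJ)/def2-TZVP this step's barrier goes from 23.3 kcal/mol to 21.6 kcal/mol: by -1.7 kcal/mol. That move has a median of -1.3 kcal/mol in its class (2,091 steps computed alike) and runs from -2.2 kcal/mol to -0.1 kcal/mol in eight of ten: this step lies inside that span. What to allow for on a next step of this class computed alike: 1.2 kcal/mol around the barrier at B3LYP-D3(BJ)/def2-SVP with the class's median added, as in eight of ten or more of these steps. For this step too the sum came within the allowance: 22.0 kcal/mol, 0.4 kcal/mol from its barrier at B3LYP-D3(BJ)/def2-TZVP.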